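At the reactant end of the path lie two separate molecules. One of them, `c1ccc([C:2]#[N+:5][S-:6])cc1`, is a chain of three atoms on a benzene ring: C2 carries the phenyl group and is joined by a triple bond to N5, and N5 is joined to S6. N5 bears a formal positive charge and S6 a formal negative charge. The other, `CO[C:9](C)=[CH2:7]`, has a carbon-carbon double bond between C7 and C9: C7 is a methylene end, while C9 carries a methyl group and a methoxy group. The whole change is drawn as `c1ccc([C:2]#[N+:5][S-:6])cc1.CO[C:9](C)=[CH2:7]>>CO[C@@:9]1(C)[S:6][N:5]=[C:2](c2ccccc2)[CH2:7]1`. The step drawn here, read from left to right, is a 1,3-dipolar cycloaddition of a nitrile sulfide to an alkene.

Two bonds form, and they join the ends of the two molecules: C2-C7 and S6-C9. C7-C9 drops to a single bond. C2-N5, drawn as a triple bond on the left, is drawn as a double bond on the right, and the formal charges on N5 and S6 are gone. The product holds a five-membered ring with one sulfur, one nitrogen and three carbon atoms, and the methoxy and methyl groups stay on one ring carbon. Around the ring, S6 is bonded to N5 and C9, and C2 is bonded to N5 and C7.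

To follow the path, energies and bonds need a common footing. Unless something else is named, barriers are counted from the complex of the two partners and given in electronic energy, in the gas phase, at B3LYP-D3(BJ)/def2-SVP. By bond order is meant the Wiberg bond order in the IAO basis.

The distances to look at are those between C2 and C7 and between S6 and C9, the atoms that must end up bonded. At 3% of the stretch of the path in which the bonds change, the electronic energy at B3LYP-D3(BJ)/def2-SVP in the gas phase is 10.3 kcal/mol above the complex of the two partners, with C2-C7 at 2.57 Å (bond order 0.07), S6-C9 at 3.22 Å (0.04).

Where does the transition state lie on this stretch? 25% of the stretch of the path in which the bonds change lies before the transition state. How far have the two forming bonds come there? The two forming bonds have made 24% of their change in bond order at the transition state, on average: by that measure (under 40% early, over 60% late) it is early; where it lies on the way, in per cent of the stretch, is another measure. How high is that transition state? The calculation finds a barrier of 14.4 kcal/mol at B3LYP-D3(BJ)/def2-SVP in the gas phase, in electronic energy, above the complex of the two partners. Beside that figure stands a barrier of 18.7 kcal/mol at ωB97M-V/def2-TZVP//B3LYP-D3(BJ)/def2-SVP in the gas phase, in electronic energy, above the complex of the two partners.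

The path has a single stage. Do C2-C7 and S6-C9 change together or one after the other? Along the path S6-C9 lags behind C2-C7. In the calculation, C2-C7 is half changed at 34% of the stretch of the path in which the bonds change, and S6-C9 is half changed at 53% of that stretch.

Past the saddle point, the same two pairs of atoms, C2 with C7 and S6 with C9, come up once more. At 73% of the stretch of the path in which the bonds change, the electronic energy at B3LYP-D3(BJ)/def2-SVP in the gas phase is 14.1 kcal/mol below the complex of the two partners, with C2-C7 at 1.56 Å (bond order 0.95), S6-C9 at 2.47 Å (0.61). At 73% of that stretch the path is not yet at its end: the energy there lies 18.5 kcal/mol above the minimum at the product end of the path. The drawn step has a reaction energy of -32.6 kcal/mol at B3LYP-D3(BJ)/def2-SVP in the gas phase, in electronic energy, between the minima at the two ends of the path. B3LYP-D3(BJ)/def2-SVP puts this step's reaction energy too high: on the same geometries ωB97M-V/def2-TZVP gives -41.4 kcal/mol.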